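`COC[C@H:6]1[CH:4]=[CH:5][CH2:3]1`

Which bonds have to be made and broken among C3, C4, C5 and C6 in `COC[C@H:6]1[CH:4]=[CH:5][CH2:3]1>>COC/[CH:6]=[CH:4]/[CH:5]=[CH2:3]`?

As drawn, from left to right, this step is an electrocyclic ring opening of a cyclobutene.

Read the left side and count what you see. You have a four-membered ring of carbon atoms. Go round it and you meet C6, C4, C5 and C3, and then you are back at C6. C4 and C5 share the one double bond of the ring, and each of them bears one hydrogen. What sits on C3? Two hydrogens: it is a ring methylene group with no substituent. C6 is the one substituted ring carbon. It bears one hydrogen and a methoxymethyl group, and it is drawn as a stereocentre. In that group a methylene carbon links C6 to the ether oxygen, and a methyl group stands on the far side of the oxygen.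

Now to the changes. How many bonds break? One: C6-C3 breaks, and this opens the ring. Does a bond form between two atoms that were unconnected? None does, as drawn. The other three changes are changes of order along the same carbon skeleton. C6-C4 rises to a double bond. C5-C3 rises to a double bond. C4-C5 drops to a single bond.

What do you have on the right? The product is `[CH2:3]=[CH:5]/[CH:4]=[CH:6]/COC`, an open chain with no ring, and its two new double bonds are joined through C4-C5 as a conjugated diene. C3 is now a terminal methylene end. C6 keeps its hydrogen and its methoxymethyl group, has lost its stereocentre, and is part of a double bond drawn trans. None of the bonds inside the methoxymethyl group changes.

Counted from the reactant at its lowest located minimum; in this class one molecule passes through the saddle point; all at B3LYP-D3(BJ)/def2-SVP, geometries and harmonic frequencies too, as an ideal gas at 298.15 K and 1 atm. Added here are the changes in zero-point energy and thermal enthalpy and the entropy term, which is minus the temperature times the change in entropy. The barrier goes from 34.0 kcal/mol in electronic energy to 31.5 kcal/mol in free energy: by -2.5 kcal/mol. One molecule keeps its translation and nearly all its rotation: the entropy term alone comes to -0.4 kcal/mol. In the 208 reactions counted for this class the median correction is -1.8 kcal/mol, four in five from -2.5 kcal/mol to -1.3 kcal/mol; here it lies at the lower end of that range. What to try on a further reaction of the class: take off 1.8 kcal/mol, allow a margin of 0.7 kcal/mol; at least four cases in five stayed inside that. What the median correction gives here, 32.2 kcal/mol, misses the computed 31.5 kcal/mol by 0.7 kcal/mol: inside the margin.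

How often such an estimate holds was counted on some computed cases of the class; for further cases it may hold less often.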